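The cyanomethyl member is `C[C@@H:4]1[CH2:8][C:5](CC#N)=[N:9]1>>C/[CH:4]=[N:9]\[C:5](CC#N)=[CH2:8]`, and the 3-furyl member is `C[C@@H:4]1[CH2:8][C:5](c2ccoc2)=[N:9]1>>C/[CH:4]=[N:9]\[C:5](c1ccoc1)=[CH2:8]`. The two reactions shown share their class: either one, taken from left to right as drawn, is a four-electron ring opening of a 1-azetine.

The single change between the two structures is the group on C5: a cyanomethyl group in the cyanomethyl member, a 3-furyl group in the 3-furyl member. Each left-hand side is a four-membered ring. C4, C8, C5 and N9 are its atoms, and C4 carries a methyl group and is a stereocentre. Each right-hand side is an open chain, with C8 as its methylene end and the methyl group on C4 at the other end; C4 is no stereocentre there. The same bonds change in both reactions. C8-C4 breaks. C8-C5 rises to a double bond, and N9-C4 rises to a double bond. C5-N9 drops to a single bond. The changed group stands on C5 on both sides, so it sits on an atom whose bonds change. The cyanomethyl group is attached through its own methylene carbon, with the cyano group one atom beyond it. The 3-furyl group is attached through a carbon of its five-membered ring, and the ring oxygen is two bonds from that carbon.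

Structures are not part of the comparison: reactants and products are those optimised at B3LYP-D3(BJ)/def2-SVP for both levels; neither the kind of energy nor the medium changes: each number is an electronic reaction energy in the gas phase; both reaction energies are defined alike: the difference between the reactant and the product, each at its lowest located minimum, with the left-hand side subtracted; lower means further towards the negative; at 1.0 kcal/mol or less apart, two reaction energies are too close to call. At B3LYP-D3(BJ)/def2-SVP the cyanomethyl member shows a reaction energy of -5.9 kcal/mol, the 3-furyl member one of -3.3 kcal/mol; the cyanomethyl member's reaction energy is the lower of the two, by 2.6 kcal/mol. The cyanomethyl member has a reaction energy of -1.9 kcal/mol at ωB97M-V/def2-TZVP, the 3-furyl member one of 0.7 kcal/mol: a difference of 2.6 kcal/mol, and the cyanomethyl member lies lower. On paper, the 3-furyl member's reaction forwards and the cyanomethyl member's backwards add up to an exchange, whose energy is the 3-furyl member's reaction energy less the cyanomethyl member's. The shifts from B3LYP-D3(BJ)/def2-SVP to ωB97M-V/def2-TZVP are +4.0 kcal/mol (the cyanomethyl member) and +4.0 kcal/mol (the 3-furyl member): the difference stays at +2.6 kcal/mol, the same to the tenth. From 336 reactions of this class 399 pairs were formed and counted: a pair's difference changes by a median of 0.8 kcal/mol, against 5.2 kcal/mol for a reaction energy alone, both as sizes; in eight pairs out of ten the change is 1.6 kcal/mol or less; 308 pairs can be ranked at B3LYP-D3(BJ)/def2-SVP, and at ωB97M-V/def2-TZVP the ranking is unchanged in 261, reversed in none and lost, as too close, in 47; this pair is one of the pairs counted for the class. For a pair of the class that was not counted, take the difference as it stands at B3LYP-D3(BJ)/def2-SVP and use that value at ωB97M-V/def2-TZVP: eight pairs out of ten stay within 1.6 kcal/mol; the lower member stays the lower in 261 of 308 pairs that can be ranked; a difference changes by 0.8 kcal/mol in the median, a reaction energy on its own shifts by 5.2 kcal/mol: at least twice as much; agreement between the two settings is counted; the accuracy of either level is a separate matter. In this pair the difference is the same to the tenth at both settings, within the rule's 1.6 kcal/mol; and the cyanomethyl member keeps the lower reaction energy from B3LYP-D3(BJ)/def2-SVP to ωB97M-V/def2-TZVP.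

How often such an estimate holds was counted on some computed cases of the class; for further cases it may hold less often.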